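The question is which bonds change in the step `C#[C:8][CH:3](C)[O:4][C:9](=O)NC>>C[CH:3]=[O:4].C#[C:8][C:9](=O)NC`, and how far its barrier is corrected. This step is classed by the bonds that change in it: a carbon-carbon bond forms, a carbon-carbon bond breaks, a carbon-oxygen bond breaks and a carbon-oxygen single bond becomes a double bond; the other members are steps that start from one molecule, taken from two public data sets and computed anew, that share this pattern. For the class it counts which bonds change and which of them share an atom, nothing else in the molecule; no member has more than 10 non-hydrogen atoms.

The reactant `C#[C:8][CH:3](C)[O:4][C:9](=O)NC` is a carbamate. C3 is a secondary carbon: it bears a hydrogen, a methyl group, the ethynyl group through C8, and O4. C8 is the inner carbon of the triple bond, and the terminal carbon beyond it bears a hydrogen. O4 is the single-bonded oxygen of the carbamate and links C3 to C9. C9 is the carbonyl carbon; besides O4 it bears the carbonyl oxygen and a nitrogen that carries a hydrogen and a methyl group. The reacting atoms are C3, C8, C9 and O4, and at the saddle point they form a ring of four atoms. In this step C3-C8 breaks, C9-O4 breaks, C9-C8 forms, and C3-O4 rises to a double bond. The products are acetaldehyde `C[CH:3]=[O:4]`, in which C3 bears a double bond to O4, and the amide `C#[C:8][C:9](=O)NC`, in which C9 bears the ethynyl group through the new bond to C8.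

Both barriers count from the minimum at the reactant end of the path, at B3LYP-D3(BJ)/def2-SVP, with geometries and harmonic frequencies of that level, as an ideal gas at 298.15 K and 1 atm; in this class one molecule passes through the saddle point. To the electronic barrier are added the changes in zero-point energy and thermal enthalpy and the entropy term, which is minus the temperature times the change in entropy. This step has an electronic barrier of 85.5 kcal/mol; in free energy it stands at 83.1 kcal/mol: a correction of -2.4 kcal/mol. Among 101 steps of this class the correction runs from -4.7 kcal/mol to -1.3 kcal/mol in four cases of five, with -2.6 kcal/mol as its median; the step told here lies inside that range. For a further step of the class: its electronic barrier less 2.6 kcal/mol, margin 2.1 kcal/mol: enough in at least four of five counted steps. Tried on this step: 85.5 kcal/mol with 2.6 kcal/mol taken off comes to 82.9 kcal/mol; the calculation gives 83.1 kcal/mol: 0.2 kcal/mol off, inside the margin.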